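`N#CC/[CH:3]=[S+:7]/[O-:9].C[C:5]#[C:2]c1ccoc1>>C[C:5]1=[C:2](c2ccoc2)[C@@H:3](CC#N)[S:7][O:9]1`

`COC/[CH:3]=[S+:7]/[O-:9].C[C:5]#[C:2]c1ccoc1>>COC[C@H:3]1[S:7][O:9][C:5](C)=[C:2]1c1ccoc1`

The two reactions drawn here belong to one class: read from left to right, each is a 1,3-dipolar cycloaddition of a sulfine (a thiocarbonyl oxide) to an alkyne.

One group is exchanged between the two drawings: the cyanomethyl member has a cyanomethyl group on C3, and the methoxymethyl member has a methoxymethyl group there. Each group is joined to C3 through its methylene carbon and ends in a cyano group in the cyanomethyl member and in a methoxy group in the methoxymethyl member. C3 is itself a reacting atom: it gains a bond in the reaction, and the varied group sits directly on it. In each member the sulfine has C3, which also bears one hydrogen, double-bonded to S7; S7 has a formal positive charge and carries O9, which has a formal negative charge. The alkyne is the same in both reactions: its triple bond joins C2, which bears a furan ring, to C5, which bears a methyl group. Two bonds form, C3-C2 and O9-C5, and no drawn bond breaks. C3-S7 drops to a single bond, and C2-C5 drops to a double bond. Each product is an uncharged five-membered ring of C3, S7, O9, C5 and C2, in which C3 is a stereocentre bearing the varied group.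

A gap is called only where it is larger than 1.0 kcal/mol; a barrier means, for both members, the height above the separated molecules; each structure is the one optimised at B3LYP-D3(BJ)/def2-SVP, whatever the level of its energy; electronic energy and the gas phase apply to every barrier here.

At M06-2X/def2-TZVP one finds a barrier of 20.5 kcal/mol for the cyanomethyl member and of 22.2 kcal/mol for the methoxymethyl member: the two lie 1.7 kcal/mol apart, and the cyanomethyl member has the lower barrier.

At ωB97M-V/def2-TZVP, the cyanomethyl member has a barrier of 19.5 kcal/mol and the methoxymethyl member one of 21.2 kcal/mol; between the two lies a gap of 1.7 kcal/mol, the cyanomethyl member being the lower.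

Going from M06-2X/def2-TZVP to ωB97M-V/def2-TZVP, the barrier of the cyanomethyl member moves by -1.0 kcal/mol, that of the methoxymethyl member by -1.0 kcal/mol: taken as the methoxymethyl member's barrier less the cyanomethyl member's, the gap is +1.7 kcal/mol before the change and after, the same to the tenth.

Over 585 counted pairs, made of 474 reactions of this class, 0.6 kcal/mol is the median size of a barrier's move and 0.2 kcal/mol that of a gap's; eight of ten gaps move by 0.5 kcal/mol or less; 272 of the pairs have a gap that is called at M06-2X/def2-TZVP: at ωB97M-V/def2-TZVP the order is kept in 263 of these, turned round in none and too close to call in 9; this pair is among those counted.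

When a further pair of the class is taken up, what the gap is at M06-2X/def2-TZVP serves as the estimate at ωB97M-V/def2-TZVP, and eight of ten stay within 0.5 kcal/mol of that; against a gap's 0.2 kcal/mol, a barrier's own median move is 0.6 kcal/mol: twice as much or more; these numbers are on the change of level alone, not on how true either level is.

This pair's own move of the gap, 0.0 kcal/mol, lies within the 0.5 kcal/mol that covers eight cases of ten; and the order stands: the lower barrier is the cyanomethyl member's at M06-2X/def2-TZVP and at ωB97M-V/def2-TZVP.

How often such an estimate holds was counted on some computed cases of the class; for further cases it may hold less often.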